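`O[CH:5]=[O:2].C[CH2:7][OH:9]`

The bonds O9-C5, C7-O2, C7-O9 and C5-O2 are the ones at stake in `O[CH:5]=[O:2].C[CH2:7][OH:9]>>C[CH2:7][O:2][CH:5](O)[OH:9]`. Two carbon-oxygen bonds form, a carbon-oxygen bond breaks and a carbon-oxygen double bond becomes a single bond: this pattern the step shares with the other members of its class, steps that start from two molecules, all from a public data set, all recomputed alike. Membership goes by the changing bonds and by which of them share an atom, not by what else the molecules bear; the largest member has 10 non-hydrogen atoms.

One partner is formic acid. Its only carbon, C5, bears one hydrogen, a hydroxyl group and the doubly bonded oxygen O2, which carries nothing further. The other partner is ethanol, in which the reacting atoms stand at the end of the chain: the methylene carbon C7 bears a methyl group and two hydrogens and is joined to the hydroxyl oxygen O9, which bears one hydrogen. Neither molecule holds a ring as drawn. C7-O9 breaks, and O9-C5 forms as a new bond from that oxygen to the acid's carbon. C7-O2 forms, and C5-O2 drops to a single bond. At the saddle point C5, O2, C7 and O9 form a ring of four atoms. The product is one molecule, new in its two bonds O9-C5 and C7-O2: O2 now links C5 and C7, C5 bears three oxygens and one hydrogen, and O9, with its hydrogen, is a hydroxyl group on C5.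

On geometries from B3LYP-D3(BJ)/def2-SVP throughout: electronic energies in the gas phase, with barriers from the separated molecules. -4.2 kcal/mol: by so much this step's barrier moves from B3LYP/def2-SVP, 72.9 kcal/mol, to B3LYP-D3(BJ)/def2-SVP, 68.7 kcal/mol. The 102 steps of its class computed alike show -4.5 kcal/mol in the median for that change, eight of ten between -6.0 kcal/mol and -3.7 kcal/mol: this step lies inside that span. An estimate for a next step of the class computed alike: its barrier at B3LYP/def2-SVP and the class's median on top, 1.5 kcal/mol either way, for the barrier at B3LYP-D3(BJ)/def2-SVP; eight of ten or more of the counted steps bear that out. With nothing added this step's barriers at B3LYP/def2-SVP and at B3LYP-D3(BJ)/def2-SVP lie 4.2 kcal/mol apart; adding the median gives 68.4 kcal/mol and leaves 0.3 kcal/mol: within the allowance. This step is one of the 102 steps counted.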